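`COC(=O)[C:9]1=[CH:2][CH:8]=[CH:3][CH2:1][S:7]1>>COC(=O)[C:9](/[CH:2]=[CH:8]\[CH:3]=[CH2:1])=[S:7]`

`CO[C:9]1=[CH:2][CH:8]=[CH:3][CH2:1][S:7]1>>CO[C:9](/[CH:2]=[CH:8]\[CH:3]=[CH2:1])=[S:7]`

The two reactions shown share their class: either one, taken from left to right as drawn, is a six-electron ring opening of a 2H-thiopyran, in which the bond from sulfur to the saturated ring carbon breaks, to an open-chain thiocarbonyl compound with a cis middle double bond.

Both reactions share one skeleton. The left-hand side of each is a six-membered ring of S7, C9, C2, C8, C3 and C1, in which C1 is a methylene carbon bonded to S7. The right-hand side of each is an open chain with a methylene end at C1, running through C3, C8 and C2 to C9, which carries S7 as a terminal thiocarbonyl sulfur. Between the two sides, in both members, the S7-C1 bond breaks. S7-C9, C1-C3 and C8-C2 each rise to a double bond. C3-C8 and C2-C9 each drop to a single bond. The one group that is changed stands on C9: the methoxycarbonyl member has a methoxycarbonyl group there, attached through its carbonyl carbon, and the methoxy member has a methoxy group there, attached through its oxygen. On both sides this group sits directly on an atom whose bonds change, C9 being an end of S7-C9 and of C2-C9. S7, an end of the bond that breaks, is a direct neighbour of C9, and on the left-hand side S7 separates C1 from C9.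

Lower means more negative or less positive, and a lower member is named only where the two differ by more than 1.0 kcal/mol; the reaction energies compared are electronic ones, from the single level B3LYP-D3(BJ)/def2-SVP; right-hand side less left-hand side, taken between the reactant and the product, each at its lowest located minimum: that is either member's reaction energy; the same structures, those optimised in the gas phase, are used in both media. Taken in the gas phase, the reaction energy is 19.2 kcal/mol in the methoxycarbonyl member's case and 0.5 kcal/mol in the methoxy member's: a difference of 18.7 kcal/mol, and the methoxy member lies lower. For the reaction energy in a conductor-like polarizable continuum model of acetonitrile the calculation returns 19.3 kcal/mol for the methoxycarbonyl member and 0.6 kcal/mol for the methoxy member; the two differ by 18.7 kcal/mol, with the methoxy member the lower. On paper, the methoxy member's reaction forwards and the methoxycarbonyl member's backwards add up to an exchange, whose energy is the methoxy member's reaction energy less the methoxycarbonyl member's. The shifts from the gas phase to the conductor-like model of acetonitrile are +0.1 kcal/mol (the methoxycarbonyl member) and +0.1 kcal/mol (the methoxy member): the difference stays at -18.7 kcal/mol, the same to the tenth. From 205 reactions of this class 222 pairs were formed and counted: the median shift of a reaction energy is 1.5 kcal/mol in size, the median change of a difference 0.6 kcal/mol; eight in ten differences change by 1.3 kcal/mol or less; ranking is possible in the gas phase for 181 pairs: in the conductor-like model of acetonitrile the ranking comes out the same in 173, opposite in none, too close to call in 8; this pair is one of the pairs counted for the class. On a further pair from this class, take the difference as it stands in the gas phase and use that value in the conductor-like model of acetonitrile: eight pairs out of ten stay within 1.3 kcal/mol; the ranking is kept in 173 of 181 ranked pairs; a difference changes by 0.6 kcal/mol in the median, a reaction energy on its own shifts by 1.5 kcal/mol: at least twice as much; agreement between the two settings is counted; the accuracy of the continuum model is a separate matter. In this pair the difference is the same to the tenth at both settings, within the rule's 1.3 kcal/mol; in the gas phase as in the conductor-like model of acetonitrile, the lower reaction energy belongs to the methoxy member.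

How often such an estimate holds was counted on some computed cases of the class; for further cases it may hold less often.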